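What could the forecaster see? It saw the structures, the bonds that change, the level and the medium. It saw no number of the calculation. I start from the same drawing: `O=[N+]([O-])c1ccc(-[c:5]2[n:8][n:9][n:6](-c3ccccc3)[n:1]2)cc1>>O=[N+]([O-])c1ccc([C:5]#[N+:1][N-:6]c2ccccc2)cc1.[N:8]#[N:9]`. The ring has five atoms: C5, N8, N9, N6 and N1. C5 carries the nitrophenyl group. N6 carries the phenyl group. Two bonds break: C5-N8 and N6-N9. N8 and N9 leave as dinitrogen. C5, N1 and N6 stay behind as a three-atom chain.

Now I follow the forecaster. The forecaster reasoned that both ring bonds would stretch in one motion. It expected the nitrophenyl group to help the carbon side, so C5-N8 should run slightly ahead. The forecaster concluded that both bonds would be stretched at the transition state, with C5-N8 a little longer than N6-N9. The forecaster judged that the high energy of the three-atom product would be set against the stability of dinitrogen, and it concluded that the transition state should sit midway. The forecaster reasoned that such a ring would need strong heating to lose dinitrogen. The forecaster guessed a barrier to match, and it expected the nitro group to lower it somewhat by loosening the ring.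

I leave the forecast now and turn to the optimised geometry, one bond at a time. The carbon-side bond comes up now. The calculation has C5-N8 at 1.36 Å at the reactant end of the path and C5-N8 at 1.80 Å at the transition state. The forecast of 2.05 Å for C5-N8 came out 0.25 Å too long. I note that and move across the ring. In the optimised structures the nitrogen-side bond shows N6-N9 at 1.33 Å at the reactant end of the path and N6-N9 at 2.26 Å at the transition state. The forecast of 1.95 Å for N6-N9 came out 0.31 Å too short.

Next question: how far has each bond come? By bond order is meant the Wiberg bond order in the IAO basis, by charge the IAO charge, at B3LYP-D3(BJ)/def2-SVP. The two breaking bonds appear as C5-N8 with a bond order of 0.50 at the transition state and N6-N9 with a bond order of 0.26. The two remaining bonds of the step appear as C5-N1 with a bond order of 1.81 and N9-N8 with a bond order of 2.58. I convert that into progress, one bond at a time. Counted this way, C5-N8 stands at 62% of its change in bond order. For the other breaking bond, N6-N9 stands at 80% of its change in bond order. The blind forecast that C5-N8 would run slightly ahead does not hold: N6-N9 is both further along and longer. I put the pair side by side: the two breaking bonds have made 71% of their change in bond order on average. The calculation adds a synchronicity of 0.87 at the transition state. The blind forecast that the transition state would be central does not hold: the saddle point is late.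

The course of the path is next. The path runs in two stages through a single transition state, with no minimum between them. Along the path N6-N9 changes before C5-N8. I check one atom as well, the nitrogen that carries the phenyl group. The computed charges are N6 with a charge of 0.16 e at the reactant end of the path and N6 with a charge of -0.16 e at the transition state.

Energy is my last question. The level is ωB97M-V/def2-TZVP//B3LYP-D3(BJ)/def2-SVP in the gas phase and the energies are given in electronic energy, unless something else is named; a barrier is counted from the minimum at the reactant end of the path. For the overall step, the computed result is a reaction energy in electronic energy between the minima at the two ends of the path at ωB97M-V/def2-TZVP//B3LYP-D3(BJ)/def2-SVP in the gas phase that comes to 22.4 kcal/mol. I write that down and go to the climb. The calculation arrives at a barrier of 48.2 kcal/mol in electronic energy above the minimum at the reactant end of the path at ωB97M-V/def2-TZVP//B3LYP-D3(BJ)/def2-SVP in the gas phase. The blind forecast of 40.0 kcal/mol for the barrier in electronic energy above the minimum at the reactant end of the path at ωB97M-V/def2-TZVP//B3LYP-D3(BJ)/def2-SVP in the gas phase came out 8.2 kcal/mol too low.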